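All the forecaster saw was a drawing and the list of bonds that change; it saw no number of the calculation. The drawing is this: `CC(C)[C:10]1=[CH:6][CH2:8][S:7](=O)(=O)[CH2:5][CH:4]=[CH:9]1>>CC(C)/[C:10]([CH:6]=[CH2:8])=[CH:9]/[CH:4]=[CH2:5].O=[S:7]=O`. As drawn, from left to right, this step is a cheletropic loss of sulfur dioxide from a 2,7-dihydrothiepine 1,1-dioxide to a hexa-1,3,5-triene whose middle double bond is cis along the chain.

Read it the way you would read a scheme on a whiteboard. The ring has seven atoms, one of them sulfur. Going round from S7 you meet C5, C4, C9, C10, C6 and C8. Sulfur carries its two oxygens and sits between two methylene carbons, C5 and C8. The ring has two double bonds, one between C6 and C10 and one between C4 and C9. The isopropyl group stands on C10, which has no bond to sulfur. The bonds C8-S7 and C5-S7 break, and sulfur leaves with both oxygens. What stays behind is an open chain of six carbons. In that chain C8-C6, C10-C9 and C4-C5 rise to double bonds, while C6-C10 and C9-C4 drop to single bonds.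

That leaves a chemist with four things to check: the height of the barrier, the two carbon-sulfur lengths at the top, and where the top sits between the two ends. The forecaster thought that a very good leaving fragment and full conjugation over six carbons should make the step easy. It concluded that the barrier should suit a step that goes readily with heat yet still needs that heat. The forecaster judged that the isopropyl group would have only a mild effect from C10. It reasoned that this group would weakly help the side of C10, C6 and C8, so C8-S7 should be slightly further broken than C5-S7 at the transition state. It expected C8-S7 and C5-S7 to be near each other in length, with both clearly stretched and still interacting. The forecaster assumed that the energy change would be only moderately downhill and that the breaking would be partial but substantial, so the transition state should be central.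

Now to the calculation, where the energies come in. What follows is electronic energy at ωB97M-V/def2-TZVP on geometries from B3LYP-D3(BJ)/def2-SVP in the gas phase wherever nothing else is named, with each barrier counted from the minimum at the reactant end of the path. The balance of the step is a reaction energy in electronic energy between the minima at the two ends of the path at ωB97M-V/def2-TZVP//B3LYP-D3(BJ)/def2-SVP in the gas phase that comes to 21.6 kcal/mol. At this level the step is uphill between those minima, so the forecaster's guess that it would be moderately downhill does not hold. What the step has to get over is a 38.5 kcal/mol barrier in electronic energy above the minimum at the reactant end of the path at ωB97M-V/def2-TZVP//B3LYP-D3(BJ)/def2-SVP in the gas phase. The blind forecast of 26.0 kcal/mol for the barrier in electronic energy above the minimum at the reactant end of the path at ωB97M-V/def2-TZVP//B3LYP-D3(BJ)/def2-SVP in the gas phase lies 12.5 kcal/mol under the calculated value.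

Next come the two bonds that have to go, taken one at a time. For C8-S7 the optimised structures show a C8-S7 distance of 1.84 Å at the reactant end of the path and a C8-S7 distance of 2.50 Å at the transition state. The forecast of 2.42 Å for C8-S7 is 0.08 Å shorter than the calculated value and counts as a hit. On the other side of sulfur the calculation has a C5-S7 distance of 1.85 Å at the reactant end of the path and a C5-S7 distance of 2.25 Å at the transition state. The forecast of 2.35 Å for C5-S7 is 0.10 Å longer than the calculated value and counts as a hit. Side by side, C8-S7 at the transition state, 2.50 Å, is longer than C5-S7, 2.25 Å.

Now look at the rest of the molecule at the top of the barrier. The charges are IAO charges and the bond orders are of Wiberg's kind, in the IAO basis, at B3LYP-D3(BJ)/def2-SVP. Along the chain there is a C8-C6 bond order of 1.59 at the transition state, a C10-C9 bond order of 1.47 and a C4-C5 bond order of 1.45. The two bonds drawn double in the ring stand at a C6-C10 bond order of 1.28 and a C9-C4 bond order of 1.36. Sulfur shows a charge of 1.91 e on S7 at the reactant end of the path and a charge of 1.47 e on S7 at the transition state. Its neighbour C8 shows a charge of -0.44 e on C8 at the reactant end of the path and a charge of -0.30 e on C8 at the transition state. The other neighbour, C5, shows a charge of -0.44 e on C5 at the reactant end of the path and a charge of -0.35 e on C5 at the transition state.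

The final question is where the top of the barrier sits between the two ends. Along the path the bonds change in one stage. The bond order of C5-S7 at the transition state, 0.34, is larger than that of C8-S7, 0.20. C8-S7 has made 73% of its change in bond order at the transition state, and C5-S7 has made 54% of its change in bond order. At the transition state, C8-S7 is further along than C5-S7. The two breaking bonds have made 63% of their change in bond order on average at the transition state, with a synchronicity of 0.85 at the transition state. The blind forecast that the transition state would be central does not hold: the transition state is late.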